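`C[O:9][C:6]Cl.COc1ccccc1[SiH3:1]`

In the drawing a chlorine atom and a methoxy group sit on the reacting carbon C6, and the reacting silicon Si1 sits on a benzene ring, on the carbon next to the one that bears a second methoxy group: `C[O:9][C:6]Cl.COc1ccccc1[SiH3:1]>>COc1ccccc1[SiH2:1][C@@H:6](Cl)[O:9]C`. The step drawn here, read from left to right, is an insertion of a singlet carbene into the Si-H bond of a hydrosilane. The left side holds two molecules. The carbene has C6 drawn with two bonds and no hydrogen, and the arylsilane has three hydrogens on Si1, H1 among them. The right side holds a single molecule, in which the carbene carbon and the silicon are joined. Two bonds are new there, C6-Si1 and C6-H1, and one is gone, Si1-H1. Both new bonds end at C6, whereas Si1 has one new bond and one broken bond. H1, drawn on silicon on the left, stands on carbon on the right. On the right Si1 bears two hydrogens, the aromatic ring and C6. C6 there bears four different groups: Si1, the former H1, the chlorine atom and the methoxy oxygen O9. The product is drawn with one definite configuration at C6, a stereocentre that has no counterpart on the left, where neither reactant is drawn with one. The class is one in which two molecules become one; the geometries, the harmonic frequencies and the energies all come from one level, B3LYP-D3(BJ)/def2-SVP in the gas phase; a reaction energy here is the product side's energy less the reactant side's, taken between the separate, relaxed molecules of the two sides; each species counts as an ideal gas at 1 atm, 298.15 K; what is called the entropy term is minus the temperature times the change of entropy: plus where entropy is lost, minus where it is gained. The correction of this step is +16.4 kcal/mol: its reaction energy is -63.5 kcal/mol in electronic energy and -47.1 kcal/mol in free energy. By itself the entropy term is +12.2 kcal/mol: of two molecules' translation and rotation only one molecule's is left in the product; the remaining +4.2 kcal/mol of the correction comes from zero-point energy and thermal enthalpy. Over all 30,148 computed steps in which two molecules become one, whatever their class, none larger than 28 non-hydrogen atoms, the corrections centre on a median of +18.1 kcal/mol, with four in five between +16.0 kcal/mol and +19.8 kcal/mol; for a step whose class is not counted, that gives the rule by the count of molecules: electronic reaction energy plus 18.1 kcal/mol, margin 2.1 kcal/mol. The margin is too narrow for some kinds of joining, though, whose correction is only about 15 kcal/mol. +16.6 kcal/mol is the median correction of 41 counted steps of this one class; four in five of them lie from +15.4 kcal/mol to +18.3 kcal/mol; this step lies inside that range. The class's rule gives a further step's reaction energy in free energy as its electronic reaction energy plus 16.6 kcal/mol, and its margin is 1.7 kcal/mol, which is that range's greatest distance from the median and holds at least four in five of the counted corrections; the margins told here describe the correction's spread, not the reaction energy's accuracy. On this step, by the count of molecules alone, -63.5 kcal/mol plus 18.1 kcal/mol gives -45.4 kcal/mol, which lies 1.7 kcal/mol from the computed -47.1 kcal/mol: inside the count's margin of 2.1 kcal/mol. With the class known, -63.5 kcal/mol plus 16.6 kcal/mol comes to -46.9 kcal/mol, which leaves 0.2 kcal/mol to the computed -47.1 kcal/mol, inside the class's margin of 1.7 kcal/mol; on this step the class's rule is the closer of the two.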